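Start with the bonds at stake in `N#CC[C:1]#[N+:4][S-:2].CC[CH:9]=[C:3](C)C>>CC[C@@H:9]1[C:1](CC#N)=[N:4][S:2][C:3]1(C)C`: C1-C9 and S2-C3 are the two to make. No bond breaks outright as drawn. C1-N4 drops from a triple to a double bond, and C9-C3 drops to a single bond.

The left-hand partner, `N#CC[C:1]#[N+:4][S-:2]`, is a short chain. A cyano group sits at one end, and a methylene carbon joins that group to C1. C1 is triple-bonded to N4, which has a formal positive charge, and N4 carries S2, which has a formal negative charge. The right-hand partner, `CC[CH:9]=[C:3](C)C`, is a trisubstituted alkene with its double bond between C9 and C3. The product, `CC[C@@H:9]1[C:1](CC#N)=[N:4][S:2][C:3]1(C)C`, holds a five-membered ring with one sulfur, one nitrogen and three carbons.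

As drawn, from left to right, this step is a 1,3-dipolar cycloaddition of a nitrile sulfide to an alkene.

Now take the step atom by atom, the way one reads a scheme before planning a reaction. The reacting piece of the left-hand partner is the row C1, N4, S2, and its two end atoms are the ones that gain a partner. C1 picks up C9, and S2 picks up C3. N4 gains no new neighbour. It stays bonded to both C1 and S2, and the link between nitrogen and sulfur is there on both sides of the arrow. Going round the ring of the product, the order is S2, N4, C1, C9, C3, and back to S2.

Next, look at what each reacting atom carries. C1 bears the cyanomethyl group, and that group comes through unchanged, its cyano triple bond included. In the product C1 is still bonded to N4, now by the double bond of the ring. C9 bears one hydrogen and an ethyl group, and it is drawn with a single defined configuration in the product. C3 bears two methyl groups and no hydrogen, and in the product it is a ring carbon with those two methyl groups, bonded to S2. S2 and N4 carry no substituent at all. The drawn pairing therefore puts the sulfur on the carbon with the two methyl groups and C1 on the carbon with the hydrogen and the ethyl group.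

Counted from the complex of the two partners, the energies are electronic, at B3LYP-D3(BJ)/def2-SVP in the gas phase; how far a bond has come is measured by the share made of its change in Wiberg bond order from end to end of the path. The barrier comes to 13.3 kcal/mol, the reaction energy to -39.0 kcal/mol. The saddle point has C1-C9 at 2.23 Å (bond order 0.28) and S2-C3 at 2.94 Å (bond order 0.19). At the saddle point the two forming bonds have come 25% of their way on the mean; its class, 410 steps computed alike, has a median of 27%, with eight of ten from 22% to 32%: this step lies inside that span. These steps split at their median reaction energy, -33.6 kcal/mol: the more downhill half has its saddle points at a median of 26%, the other half at 29%: in this class the bonds have come less far at the saddle points of the more downhill steps; this step is of the more downhill half. The 87 classes computed alike, cut in three by their median reaction energies: in the most downhill third (-107.9 kcal/mol to -31.5 kcal/mol) the classes' saddle points lie at a median of 27%, in the middle third at 39%, in the third at the uphill end (-9.5 kcal/mol to +39.7 kcal/mol) at 51%; this step's class, at -33.6 kcal/mol, is of the first third; for related steps textbooks know this direction, the more downhill the earlier the saddle point, as the Hammond postulate. In this step's class the bonds have come within 5 points of the class's median in eight of ten or more of the steps: so much to allow for on a next step of the class; less far the more downhill that next step is. B3LYP-D3(BJ)/def2-SVP puts this step's reaction energy too high: on the same geometries ωB97M-V/def2-TZVP gives -49.6 kcal/mol. At ωB97M-V/def2-TZVP the median reaction energy for this step's class would be about -44 kcal/mol in place of -33.6 kcal/mol.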